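The forecaster asked at once how ready this pair should be to react: `C[C:2]#[N+:8][S-:5].CO[C:9]1=[CH:7]CCCC1=O>>CO[C@:9]12C(=O)CCC[C@H:7]1[S:5][N:8]=[C:2]2C`. As drawn, from left to right, this step is a 1,3-dipolar cycloaddition of a nitrile sulfide to an alkene. Partner A is `C[C:2]#[N+:8][S-:5]`, which bears C2, S5 and N8, and partner B is `CO[C:9]1=[CH:7]CCCC1=O`, which bears C7 and C9.

You can read the rest off the drawing. In partner A, C2 carries the methyl group and a triple bond to N8. N8 bears the formal plus charge, and S5 bears the formal minus charge. In partner B, C9 and C7 share the ring double bond, and C9 carries the methoxy group and is bonded to the ketone carbon. Two bonds must form, C2-C9 and S5-C7, while C2-N8 drops to a double bond and C9-C7 drops to a single bond. The product is drawn with a five-membered ring fused to the six-membered one.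

So what barrier would you guess from these structures? The forecaster reasoned that a nitrile sulfide was a reactive dipole with a small gap to an alkene of this kind. It thought the methoxy group would work against the ketone and leave the alkene only moderately activated. It also expected a cost in the approach to C9, a carbon becoming fully substituted. The forecaster concluded that the barrier above the complex of the two partners should be moderate.

And the geometry? The forecaster reasoned that sulfur bonds were long and soft, so the S5-C7 distance should be clearly the longer one. It expected the shorter distance at C2-C9, the bond between the two harder termini.

How would the transition state look, then? The forecaster pictured neither bond close to its final length and the alkene still largely intact. It concluded that the transition state would stand at a central position along the path.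

Now open the calculation. The path runs in one stage. Before you read any height, note that energies are given in electronic energy at ωB97M-V/def2-TZVP//B3LYP-D3(BJ)/def2-SVP in the gas phase, unless something else is named, and a barrier is counted from the complex of the two partners. Counted another way, the calculation has a barrier of 4.9 kcal/mol in electronic energy above the separated molecules at B3LYP-D3(BJ)/def2-SVP in the gas phase. The figure that concerns you here is a barrier of 21.9 kcal/mol in electronic energy above the complex of the two partners at ωB97M-V/def2-TZVP//B3LYP-D3(BJ)/def2-SVP in the gas phase. The blind forecast of 14.0 kcal/mol for the barrier in electronic energy above the complex of the two partners at ωB97M-V/def2-TZVP//B3LYP-D3(BJ)/def2-SVP in the gas phase was 7.9 kcal/mol too low.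

What lies at the far end of the path? Next comes a reaction energy in electronic energy between the minima at the two ends of the path at ωB97M-V/def2-TZVP//B3LYP-D3(BJ)/def2-SVP in the gas phase that comes to -28.7 kcal/mol.

What does it cost to bend each partner into its shape at the top of the climb? The electronic distortion energy of partner B at B3LYP-D3(BJ)/def2-SVP in the gas phase, 11.0 kcal/mol, is smaller than that of partner A, 21.5 kcal/mol. Against those two costs stands an electronic interaction energy of -27.7 kcal/mol between the two distorted partners at the transition state at B3LYP-D3(BJ)/def2-SVP in the gas phase.

Turn now to the geometry of that same point. Start with the carbon-carbon contact: the optimised structure has C2-C9 at 2.19 Å at the transition state. The forecast of 2.25 Å for C2-C9 was 0.06 Å too long, which counts as a hit. You can set beside it C2-C9 at 1.55 Å at the product end of the path.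

What about the sulfur-carbon contact? Here the optimised structure has S5-C7 at 2.53 Å at the transition state. The forecast of 2.48 Å for S5-C7 was 0.05 Å too short, which counts as a hit. Beside that goes S5-C7 at 1.86 Å at the product end of the path.

Lengths are one measure, and electrons give you another. For what follows, the charges are IAO charges and the bond orders are of Wiberg's kind, in the IAO basis, at B3LYP-D3(BJ)/def2-SVP. How much charge has moved between the partners? Partner A has given up 0.05 e of charge at the transition state, and partner B has taken up 0.05 e of charge at the transition state.

And the bonds themselves? Look at the two new ones: the bond order of C2-C9 at the transition state, 0.31, is smaller than that of S5-C7, 0.38. Put as progress, C2-C9 has covered 34% of the way to its product bond order at the transition state, and S5-C7 has covered 40% of the way to its product bond order. Now look at the two bonds already present in the partners, where the optimised structure shows a C2-N8 bond order of 2.14 and a C9-C7 bond order of 1.39. For the pair of new bonds, the calculation has a synchronicity of 0.92 at the transition state. On average the two forming bonds stand at 37% of their change in bond order at the transition state. The blind forecast that the transition state would be central does not hold: this is an early transition state.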